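The bonds to be made and broken are read from the reaction as drawn, `[CH:8]#[N+:9][NH-:6].Clc1ccc(C[C:4]#[CH:5])cc1>>Clc1ccc(C[c:4]2[nH:6][n:9][cH:8][cH:5]2)cc1`. The step drawn here, read from left to right, is a 1,3-dipolar cycloaddition of a nitrile imine to an alkyne. Two bonds form, C8-C5 and N6-C4. The nitrile imine is a chain of three heavy atoms: C8 carries one hydrogen and a triple bond to N9, N9 carries the formal positive charge and a single bond to N6, and N6 carries one hydrogen and the formal negative charge. The alkyne has its triple bond between C5 and C4. C5 is the terminal carbon, with one hydrogen. C4 carries a methylene group, and that methylene joins a benzene ring with chlorine para to it. Both formal charges are gone in the product, a five-membered ring of C4, N6, N9, C8 and C5 with its two nitrogens adjacent. C8-N9 and C5-C4, triple bonds on the left, each drop to a double bond in a drawing of that ring with alternating bonds. Nothing was optimised in a solvent model: the gas-phase geometries are kept, and the energy in such a model is computed on them as they are; the level is B3LYP-D3(BJ)/def2-SVP throughout, and the kind of energy is electronic; a barrier is counted from the separated molecules. This step's barrier stands at 4.3 kcal/mol in the gas phase and at 7.4 kcal/mol in a conductor-like polarizable continuum model of acetonitrile; the shift with the change of medium is +3.1 kcal/mol. Taking the 341 counted steps of the class together, the barrier shifts by a median of +2.1 kcal/mol, in eight of ten steps by +1.3 kcal/mol to +3.1 kcal/mol; this step, itself counted, lies at the upper edge of that span. Turning to a further step of this class, the estimate of the barrier in the conductor-like model of acetonitrile is the value in the gas phase plus 2.1 kcal/mol; the margin that goes with the estimate is 1.0 kcal/mol (so far does the span reach from its median); no error of a continuum model is in that margin, only the spread of the shift. Taking this step as the case, 4.3 kcal/mol plus 2.1 kcal/mol is 6.4 kcal/mol, beside 7.4 kcal/mol computed in the conductor-like model of acetonitrile; the gap, 1.0 kcal/mol, lies inside the margin; without the 2.1 kcal/mol of the rule the gap is 3.1 kcal/mol.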